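In `C[C-:3]1[C:4](=[CH2:8])[N@@H+:1]1C>>C[C:3](=[C:4]=[CH2:8])[NH:1]C`, which bonds are made and broken, and what becomes of N1-C4, C3-C4 and C8-C4?

In this step a carbon-nitrogen bond breaks and a carbon-carbon single bond becomes a double bond; the steps of its class, steps that start from one molecule, taken from a public data set and computed anew, all share this pattern of bonds between the same elements. Of a structure only the changing bonds, and which of them have an atom in common, decide on membership; 10 non-hydrogen atoms is the largest member's size.

Let us take the drawing one molecule at a time. The reactant is a single molecule built on a three-membered ring of N1, C3 and C4. N1 carries a formal positive charge and bears one hydrogen and one methyl group. C3, its neighbour in the ring, carries a formal negative charge and a methyl group, and it has no hydrogen. The two formal charges cancel, and the molecule as a whole is neutral. C4, the third ring atom, has no hydrogen either; outside the ring it holds the methylene end C8 through a double bond.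

Now the change itself. N1-C4 breaks, which opens the ring, and C3-C4 rises to a double bond. The product is an open chain, an allene, in which C4 stands between C3 and C8 with a double bond to each and bears nothing else. C3 now carries no formal charge and holds its methyl group and N1. N1 is a neutral amine nitrogen, bonded to C3, its methyl group and its hydrogen.

The two barriers are taken from the minimum at the reactant end of the path; one level serves throughout, B3LYP-D3(BJ)/def2-SVP, for geometries and harmonic frequencies too; free energies are for an ideal gas at 1 atm, 298.15 K; in this class one molecule passes through the saddle point. To reach a free energy of activation the electronic barrier is corrected for zero-point energy, for thermal enthalpy and, through minus the temperature times its change, for entropy. The electronic barrier of this step, 5.1 kcal/mol, becomes 3.2 kcal/mol in free energy: the correction amounts to -1.9 kcal/mol. By itself the entropy term is -0.6 kcal/mol: on one molecule's way to the saddle point, translation and nearly all rotation stay as they were. Over 74 counted steps of the class: a median correction of -1.0 kcal/mol, -1.6 kcal/mol to -0.5 kcal/mol for four in five; this step's correction lies under that range. With only the electronic barrier of a further step in hand: take off 1.0 kcal/mol, keep 0.6 kcal/mol as margin; at least four of five counted steps lay inside. For this step the median correction gives 4.1 kcal/mol, the computed barrier 3.2 kcal/mol: a gap of 0.9 kcal/mol, outside the margin.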